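In the diene `[CH2:7]=[C:1](C)[C:5](=[CH2:8])F` the two inner carbons carry the substituents: C1 bears a methyl group and C5 a fluorine, while the outer atoms C7 and C8 are plain methylene ends. The partner `CC[CH:9]=[O:4]` is an aldehyde whose carbonyl carbon C9 bears an ethyl group and is doubly bonded to O4. The product `CC[C@H:9]1[CH2:8][C:5](F)=[C:1](C)[CH2:7][O:4]1` is a ring of six atoms with one oxygen in it. To reach it, C8-C9 forms and C7-O4 forms. C8-C5, C1-C7 and C9-O4 each drop to a single bond, and C5-C1 rises to a double bond. At the transition state the reacting atoms form a ring of six atoms, in the exo shape.

The forecaster judged neither partner to be strongly activated, so it expected only a fair orbital match. It reasoned that a carbonyl group would be a poorer two-atom partner for such a diene than a carbon-carbon double bond, so the saddle point should lie somewhat above that of an all-carbon case. For the reaction energy the forecaster argued that trading two pi bonds for two sigma bonds should release energy. It thought that giving up the strong carbonyl pi bond would temper that release.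

For what follows, energies are given in electronic energy at ωB97M-V/def2-TZVP//B3LYP-D3(BJ)/def2-SVP in the gas phase, unless something else is named, and a barrier is counted from the separated molecules. In this convention the saddle point has a barrier in electronic energy above the separated molecules at ωB97M-V/def2-TZVP//B3LYP-D3(BJ)/def2-SVP in the gas phase that comes to 27.6 kcal/mol. The blind forecast of 27.0 kcal/mol for the barrier in electronic energy above the separated molecules at ωB97M-V/def2-TZVP//B3LYP-D3(BJ)/def2-SVP in the gas phase came out 0.6 kcal/mol too low, which counts as a hit. The product side lies at a reaction energy of -27.4 kcal/mol in electronic energy between the separate, relaxed molecules of the two sides at ωB97M-V/def2-TZVP//B3LYP-D3(BJ)/def2-SVP in the gas phase. On this second quantity, the blind forecast of -20.0 kcal/mol for the reaction energy in electronic energy between the separate, relaxed molecules of the two sides at ωB97M-V/def2-TZVP//B3LYP-D3(BJ)/def2-SVP in the gas phase came out 7.4 kcal/mol too high.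

The same saddle point can be quoted in other kinds of energy. Zero-point energy is the vibrational energy that a molecule keeps even in its lowest vibrational state. Its inclusion leads to a barrier in electronic energy with zero-point energy above the separated molecules at ωB97M-V/def2-TZVP//B3LYP-D3(BJ)/def2-SVP in the gas phase that comes to 29.3 kcal/mol. The thermal terms of the enthalpy come next, with a barrier in enthalpy above the separated molecules at ωB97M-V/def2-TZVP//B3LYP-D3(BJ)/def2-SVP in the gas phase that comes to 28.6 kcal/mol. The step to free energy yields a barrier in free energy (harmonic, 1 atm) above the separated molecules at ωB97M-V/def2-TZVP//B3LYP-D3(BJ)/def2-SVP in the gas phase that comes to 41.7 kcal/mol. With the low modes treated after Grimme, the calculation finds a barrier in free energy (low modes after Grimme, 1 atm) above the separated molecules at ωB97M-V/def2-TZVP//B3LYP-D3(BJ)/def2-SVP in the gas phase that comes to 42.3 kcal/mol. A change of standard state then leaves a barrier in free energy (low modes after Grimme, 1 M) above the separated molecules at ωB97M-V/def2-TZVP//B3LYP-D3(BJ)/def2-SVP in the gas phase that comes to 40.5 kcal/mol.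

The remaining choice is the starting point of the count. The two partners can first form a complex, and from this zero the optimised structures define a barrier in electronic energy above the complex of the two partners at ωB97M-V/def2-TZVP//B3LYP-D3(BJ)/def2-SVP in the gas phase that comes to 28.3 kcal/mol. In the Grimme free energy the same zero belongs to a barrier in free energy (low modes after Grimme, 1 M) above the complex of the two partners at ωB97M-V/def2-TZVP//B3LYP-D3(BJ)/def2-SVP in the gas phase that comes to 31.3 kcal/mol. At the level of the geometries, counted from the complex of the two partners the barrier in electronic energy at B3LYP-D3(BJ)/def2-SVP in the gas phase is 2.2 kcal/mol higher than counted from the separated molecules. One caution: in a basis of this size each partner borrows the other's basis functions once the two are close, which lowers the complex and the transition state by a few kcal/mol against the separated molecules (basis-set superposition).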